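`CC(C)(C)C[C@:6]1([O:5]C)[N:2]=[N:1]1`

Which groups sit on the reacting atoms? C6 carries two of them: a methoxy group, bonded through O5, and a neopentyl group, bonded through its methylene carbon. The two remaining bonds of C6 go to N1 and N2, and these nitrogens carry no group at all. The step as drawn is `CC(C)(C)C[C@:6]1([O:5]C)[N:2]=[N:1]1>>CC(C)(C)C[C:6][O:5]C.[N:2]#[N:1]`. As drawn, from left to right, this step is a loss of dinitrogen from a diazirine to a carbene.

What is the reactant? In `C[O:5][C:6]1(CC(C)(C)C)[N:2]=[N:1]1`, C6, N1 and N2 make up a ring of three atoms. N1 and N2 are joined to each other by a double bond, and each has a single bond to C6. C6 bears no hydrogen. The methylene carbon next to it carries two hydrogens and a tert-butyl group, whose central carbon bears three methyl groups. No atom in the drawing has a formal charge.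

Which bonds change? Two bonds break, C6-N2 and C6-N1, and the ring opens. The bond between N1 and N2 is a double bond in the reactant and a triple bond in `N#N`. As drawn, no new bond forms between separate atoms, no hydrogen moves, and the carbon skeleton of the neopentyl group stays as it is.

What is new in the products? The ring is gone. In `C[O:5][C:6]CC(C)(C)C`, C6 bears two substituents, O5 and the methylene carbon, and no other atom. N1 and N2 now bear each other alone, as a separate molecule.

Gas phase, electronic energies, barriers from the reactant at its lowest located minimum; the geometries come from B3LYP-D3(BJ)/def2-SVP. This step's barrier reads 27.7 kcal/mol at B3LYP-D3(BJ)/def2-SVP and 29.2 kcal/mol at ωB97M-V/def2-TZVP, a move by +1.5 kcal/mol. The class's own record, 53 steps computed alike: a median move of +1.5 kcal/mol, eight of ten from -0.2 kcal/mol to +2.6 kcal/mol: this step lies inside that span. In eight of ten or more of these steps the class's median, added to the barrier at B3LYP-D3(BJ)/def2-SVP, gave the barrier at ωB97M-V/def2-TZVP to within 1.7 kcal/mol: on a next step of the class computed alike allow for that much. For this step the sum is 29.2 kcal/mol and the barrier at ωB97M-V/def2-TZVP 29.2 kcal/mol: 0.0 kcal/mol apart, within the allowance; with nothing added the two barriers lie 1.5 kcal/mol apart; this step is one of the 53 steps counted.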